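Let us put up the reaction and mark on it the bonds that have to be made and broken: `FC(F)(F)[C:2]#[N+:3][S-:7].C[C:8](c1c(F)c(F)c(F)c(F)c1F)=[O:5]>>C[C@:8]1(c2c(F)c(F)c(F)c(F)c2F)[C:2](C(F)(F)F)=[N:3][S:7][O:5]1`. C2-C8 forms, joining the carbon of the nitrile end to the carbonyl carbon. S7-O5 forms, joining the sulfur to the carbonyl oxygen. Nothing breaks outright, but C2-N3 drops from a triple to a double bond, and C8-O5 drops to a single bond. We also read off the formal charges: N3 bears a positive one and S7 a negative one, and in the drawn product both are gone. C2 carries the trifluoromethyl group throughout. C8 carries the methyl group and a phenyl ring with five fluorines.

The product is a five-membered ring with two carbons, a nitrogen, a sulfur and an oxygen.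

The step drawn here, read from left to right, is a 1,3-dipolar cycloaddition of a nitrile sulfide to a carbonyl group. This way round is one of two ways in which these two partners could add; calculation alone does not settle which way such partners take in an experiment.

Now we need a geometry. The saddle point and the minima on both sides were optimised at B3LYP-D3(BJ)/def2-SVP, and each other level we use is a single point on those geometries. Two questions go on the board. How high is the saddle point at each level? And how far apart do the reaction energies lie from level to level?

For the energies, the level is B3LYP-D3(BJ)/def2-SVP in the gas phase, the energies are given in electronic energy and a barrier is counted from the separated molecules, unless something else is named.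

We begin with the barrier. At the level of the geometry itself, the calculation places the saddle point at a 10.4 kcal/mol barrier at B3LYP-D3(BJ)/def2-SVP in the gas phase, in electronic energy, above the separated molecules. The single point that comes next brings a 20.5 kcal/mol barrier at B3LYP/def2-SVP//B3LYP-D3(BJ)/def2-SVP in the gas phase, in electronic energy, above the separated molecules. The remaining single point returns a 9.6 kcal/mol barrier at PBE0-D3(BJ)/def2-SVP//B3LYP-D3(BJ)/def2-SVP in the gas phase, in electronic energy, above the separated molecules.

Now the reaction energies, with the levels in the same order. The level of the geometry has a reaction energy of -20.7 kcal/mol at B3LYP-D3(BJ)/def2-SVP in the gas phase, in electronic energy, between the separate, relaxed molecules of the two sides. The next single point gives a reaction energy of -10.6 kcal/mol at B3LYP/def2-SVP//B3LYP-D3(BJ)/def2-SVP in the gas phase, in electronic energy, between the separate, relaxed molecules of the two sides. The remaining one comes out with a reaction energy of -27.1 kcal/mol at PBE0-D3(BJ)/def2-SVP//B3LYP-D3(BJ)/def2-SVP in the gas phase, in electronic energy, between the separate, relaxed molecules of the two sides.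

We go back to the barrier and write the differences beside it, one level at a time. With B3LYP-D3(BJ)/def2-SVP as the reference, B3LYP/def2-SVP//B3LYP-D3(BJ)/def2-SVP gives a barrier, counted from the separated molecules, that is 10.1 kcal/mol higher, in electronic energy in the gas phase. Turning to the remaining single point, with B3LYP-D3(BJ)/def2-SVP as the reference, PBE0-D3(BJ)/def2-SVP//B3LYP-D3(BJ)/def2-SVP moves the barrier, counted from the separated molecules, by no more than 0.8 kcal/mol, in electronic energy in the gas phase: the two values count as about the same.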